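One reactant, `CC/[CH:9]=[N+:7](/C)[O-:2]`, carries an ethyl group and one hydrogen on C9 and a methyl group on N7. N7 bears the formal positive charge, and O2, bonded to N7, bears the formal negative charge. The other reactant, `FC[C:1]#[CH:5]`, is a terminal alkyne: C5 bears a hydrogen and C1 bears a fluoromethyl group. The step as drawn is `CC/[CH:9]=[N+:7](/C)[O-:2].FC[C:1]#[CH:5]>>CC[C@@H:9]1[N:7](C)[O:2][CH:5]=[C:1]1CF`. As drawn, from left to right, this step is a 1,3-dipolar cycloaddition of a nitrone to an alkyne. Two bonds form, C9-C1 and O2-C5. C9-N7 drops to a single bond, and C1-C5, drawn triple in the alkyne, is drawn double in the product. The product, `CC[C@H:9]1[C:1](CF)=[CH:5][O:2][N:7]1C`, is a five-membered ring of C9, N7, O2, C5 and C1, with the ethyl group on C9, the methyl group on N7 and the fluoromethyl group on C1.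

At the saddle point the reacting atoms form a ring of five atoms. That saddle point and the minima on both sides were optimised at B3LYP-D3(BJ)/def2-SVP, and each other level named below is a single point on those structures. How high does the saddle point stand above the separated molecules? How far does that number differ from one level to the next, with the structures held fixed? And how much energy separates the two sides of the step?

The level is B3LYP-D3(BJ)/def2-SVP in the gas phase, the energies are given in electronic energy and a barrier is counted from the separated molecules, unless something else is named. Two of the other levels share one basis set, and they come first. Going from B3LYP-D3(BJ)/def2-SVP to B3LYP/6-31G(d)//B3LYP-D3(BJ)/def2-SVP, in electronic energy in the gas phase, raises the barrier, counted from the separated molecules, by 6.1 kcal/mol. For the second of this pair, going from B3LYP-D3(BJ)/def2-SVP to M06-2X/6-31G(d)//B3LYP-D3(BJ)/def2-SVP, in electronic energy in the gas phase, moves the barrier, counted from the separated molecules, by 1.0 kcal/mol: the two values count as about the same. The next level keeps the basis set of the optimisation: going from B3LYP-D3(BJ)/def2-SVP to PBE0-D3(BJ)/def2-SVP//B3LYP-D3(BJ)/def2-SVP, in electronic energy in the gas phase, lowers the barrier, counted from the separated molecules, by 1.3 kcal/mol. The last level in the series has a basis set of its own, and going from B3LYP-D3(BJ)/def2-SVP to ωB97M-V/def2-TZVP//B3LYP-D3(BJ)/def2-SVP, in electronic energy in the gas phase, raises the barrier, counted from the separated molecules, by 5.3 kcal/mol.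

What, then, is the height of this saddle point at each level? One set of structures, the saddle point and the minima on both sides as optimised at B3LYP-D3(BJ)/def2-SVP, gives a barrier in electronic energy above the separated molecules in the gas phase of 5.4 kcal/mol at B3LYP-D3(BJ)/def2-SVP, 11.5 kcal/mol at B3LYP/6-31G(d), 6.4 kcal/mol at M06-2X/6-31G(d), 4.1 kcal/mol at PBE0-D3(BJ)/def2-SVP and 10.7 kcal/mol at ωB97M-V/def2-TZVP.

Now the energy of the whole step, from the separated reactants to the five-membered ring. The step has a reaction energy that comes to -52.6 kcal/mol in electronic energy between the separate, relaxed molecules of the two sides at B3LYP-D3(BJ)/def2-SVP in the gas phase. For the two levels that share a basis set, the calculation finds a reaction energy that comes to -47.9 kcal/mol in electronic energy between the separate, relaxed molecules of the two sides at B3LYP/6-31G(d)//B3LYP-D3(BJ)/def2-SVP in the gas phase and a reaction energy that comes to -57.7 kcal/mol in electronic energy between the separate, relaxed molecules of the two sides at M06-2X/6-31G(d)//B3LYP-D3(BJ)/def2-SVP in the gas phase. The remaining two levels give a reaction energy that comes to -59.7 kcal/mol in electronic energy between the separate, relaxed molecules of the two sides at PBE0-D3(BJ)/def2-SVP//B3LYP-D3(BJ)/def2-SVP in the gas phase and a reaction energy that comes to -51.9 kcal/mol in electronic energy between the separate, relaxed molecules of the two sides at ωB97M-V/def2-TZVP//B3LYP-D3(BJ)/def2-SVP in the gas phase.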